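The bonds to make and to break are read from the labels of `F[C:6]F.C[SiH:2](C)C>>C[Si:2](C)(C)[CH:6](F)F`. As drawn, from left to right, this step is an insertion of a singlet carbene into the Si-H bond of a hydrosilane. C6-Si2 and C6-H2 are the two new bonds, and Si2-H2 is the one bond lost. Two molecules stand on the left side. One, `F[C:6]F`, is difluorocarbene, whose carbon C6 carries two fluorine atoms and no hydrogen. The other, `C[SiH:2](C)C`, is trimethylsilane, with three methyl groups on Si2 and the hydrogen H2 as its fourth substituent. One molecule stands on the right side, `C[Si:2](C)(C)[CH:6](F)F`, named (difluoromethyl)trimethylsilane. C6 is bound to two atoms in the carbene and to four in the product, where Si2 and H2 are both attached to it. Si2 has four bonds on each side: its fourth partner is H2 on the left and C6 on the right. H2 has one bond on each side, to Si2 on the left and to C6 on the right. Throughout this class two molecules become one; geometries, harmonic frequencies and energies are all computed at B3LYP-D3(BJ)/def2-SVP in the gas phase; a reaction energy here is the product side's energy less the reactant side's, taken between the separate, relaxed molecules of the two sides; 298.15 K, every species an ideal gas at 1 atm. This step's reaction energy: -63.0 kcal/mol in electronic energy, -47.9 kcal/mol in free energy; the correction is +15.1 kcal/mol. Two molecules end as one, so free motion has turned into vibration: the entropy term alone comes to +11.0 kcal/mol; the remaining +4.1 kcal/mol of the correction comes from zero-point energy and thermal enthalpy. For the 22,021 computed steps of whatever class in which two molecules become one, the largest with 28 non-hydrogen atoms, the median correction is +18.1 kcal/mol, four in five from +16.1 kcal/mol to +19.7 kcal/mol; for a step whose class is not counted, that gives: electronic reaction energy plus 18.1 kcal/mol, margin 2.0 kcal/mol. That margin comes from the classes counted, most of them cycloadditions, and does not hold for every class: many steps that join two molecules add only about 15 kcal/mol. In this class by itself 39 steps are counted: a median correction of +16.8 kcal/mol, with four in five from +15.1 kcal/mol to +18.3 kcal/mol; this step's own correction lies at the lower end of that range. To estimate the reaction energy in free energy of a further step of this class, add 16.8 kcal/mol to its electronic reaction energy and allow 1.7 kcal/mol, as far as that range reaches from the median; the margins told here describe the correction's spread, not the reaction energy's accuracy. Worked on this step, the rule by the count of molecules gives -44.9 kcal/mol; computed: -47.9 kcal/mol; 3.0 kcal/mol apart, outside the count's margin of 2.0 kcal/mol. The class's rule yields -63.0 kcal/mol plus 16.8 kcal/mol, that is -46.2 kcal/mol, and leaves 1.7 kcal/mol to the computed -47.9 kcal/mol: inside the class's margin of 1.7 kcal/mol; of the two the class's rule lands nearer.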